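`C[C@:7]1([CH:5]=O)[CH:9]=[CH:6][CH:2]=[C:3]1[N+](=O)[O-]`

Two bonds carry this step, C5-C3 and C5-C7, and the drawing puts both in view: `C[C@:7]1([CH:5]=O)[CH:9]=[CH:6][CH:2]=[C:3]1[N+](=O)[O-]>>C[C:7]1=[CH:9][CH:6]=[CH:2][C@@:3]1([N+](=O)[O-])[CH:5]=O`. The step drawn here, read from left to right, is a [1,5]-sigmatropic shift of an acyl group around a cyclopentadiene ring.

Read from left to right, C5-C3 forms and C5-C7 breaks. C5 is the carbon of the formyl group. It keeps its hydrogen and its oxygen throughout, and what changes is the ring carbon it is attached to.

The reactant is a ring of five carbons: going round, C7, C9, C6, C2 and C3, with C3 joined back to C7. C7 is the one saturated carbon of the ring. Outside the ring it carries a methyl group and the formyl group, which gives it four carbon neighbours and makes it a stereocentre as drawn. C9 and C6 are joined by a double bond, and C2 and C3 by another. C9, C6 and C2 each carry one hydrogen, while C3 carries the nitro group.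

Now the reacting atoms. The carbon that gives up the formyl group, C7, bears the methyl group. The carbon that receives it, C3, bears the nitro group. C3 and C7 are direct neighbours in the ring, so C5 passes from one ring carbon to the next one.

The double bonds of the ring have to shift in the same step. C7-C9 rises to a double bond and C2-C6 rises to a double bond. C3-C2 drops to a single bond and C6-C9 drops to a single bond. The count for the step is one bond that forms, one that breaks, and four ring bonds that change their order.

The product is an isomer of the reactant and again a ring of five carbons. Now C3 is the saturated ring carbon and the stereocentre, and it bears the nitro group and the formyl group on the one atom. In the reactant these two groups stand on neighbouring carbons. C7 keeps its methyl group and is now doubly bonded to C9, and C6 and C2 share the second double bond.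

At B3LYP-D3(BJ)/def2-SVP in the gas phase: electronic energies, counted from the minimum at the reactant end of the path; a bond's progress is the share made of its change in Wiberg bond order between the path's two ends. 16.8 kcal/mol up to the saddle point, +4.0 kcal/mol from end to end of the path. The saddle point in numbers: C5-C3 1.92 Å (bond order 0.40) and C5-C7 1.95 Å (bond order 0.37). On the mean the two forming and breaking bonds have come 53% of their way at the saddle point; the 138 steps of its class computed alike show a median of 50%, eight of ten between 48% and 52%: this step lies at the upper edge of that span, within a point of its end. Halved at the median of their reaction energies, -1.4 kcal/mol, these steps show a median of 49% at the saddle points of the half with the lower reaction energies and of 51% in the other half: in this class the bonds have come less far at the saddle points of the steps with the lower reaction energies; this step is of the half with the higher reaction energies. Its class beside two others computed alike, in the order of their median reaction energies; each gives that median and the median of how far the bonds have come at the saddle points: 129 steps of the kind a 1,3-dipolar cycloaddition of a nitrile oxide to an alkyne: -76.2 kcal/mol, 18%; 54 steps of the kind a transfer of two hydrogens from an amine borane to an imine: -19.8 kcal/mol, 38%; this step's own class, 138 steps: -1.4 kcal/mol, 50%. Eight of ten or more of the steps of this step's class keep within 2 points of its median; allow for as much on a next step of the class; less far the lower that next step's reaction energy.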